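Which bonds change in the step `CC(C)(C)O[C@H:5]1[C:2](C)=[C:8](C)[C:6]1=O>>CC(C)(C)O/[CH:5]=[C:2](/C)[C:8](C)=[C:6]=O`, and what stands at the reacting atoms on each side of it?

As drawn, from left to right, this step is an electrocyclic ring opening of a cyclobutenone to a vinylketene.

C6-C5 breaks, and no pair of atoms that was apart becomes bonded. C2-C5 rises to a double bond. C6-C8 rises to a double bond. C8-C2 drops to a single bond. The reactant is a four-membered carbon ring with a ketone group and one double bond in the ring. C6 is the carbonyl carbon of that ketone, with C5 and C8 as its ring neighbours. C5 is a stereocentre as drawn and bears one hydrogen and a tert-butoxy group, attached through the oxygen. C2 and C8 each bear one methyl group. The product is an open chain of the same four carbons. At one end lies the ketene unit, with C6 doubly bonded to both its oxygen and C8. At the other end, the drawing sets the tert-butoxy oxygen on C5 cis to C8 across C2-C5, and trans to the methyl group on C2. The stereocentre of the reactant has no counterpart in the product, where C5 is an alkene carbon.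

The geometries come from B3LYP-D3(BJ)/def2-SVP and stay the same at both levels; electronic energies in the gas phase are used throughout; a reaction energy is the difference between the reactant and the product, each at its lowest located minimum. The reaction energy of this step is -0.3 kcal/mol at B3LYP-D3(BJ)/def2-SVP, -0.9 kcal/mol at B3LYP-D3(BJ)/def2-TZVP; the shift is -0.6 kcal/mol. In this class, with 919 steps counted, the median shift is -1.8 kcal/mol, with eight of ten between -2.9 kcal/mol and -0.7 kcal/mol; among those counted, this step lies over that span. Given a further step of the class, take 1.8 kcal/mol off its reaction energy at B3LYP-D3(BJ)/def2-SVP to estimate the one at B3LYP-D3(BJ)/def2-TZVP, give or take 1.1 kcal/mol, that span's farthest reach from its median; such a margin covers the move from one level to the other and says nothing of the error left at the second. This step by the rule: -0.3 kcal/mol less 1.8 kcal/mol comes to -2.1 kcal/mol, against -0.9 kcal/mol at B3LYP-D3(BJ)/def2-TZVP; 1.2 kcal/mol apart, outside the margin. With the geometries unchanged, a better level, ωB97M-V/def2-TZVP, gives this step a reaction energy of +3.3 kcal/mol. In electronic energy the step is therefore uphill, not downhill.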